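`C[Si](C)(C)O[C:9]1=[CH:7][O:1][C:3]1(C)C>>C[Si](C)(C)O[C:9](=[C:3](C)C)[CH:7]=[O:1]`

`CCC(=O)[C:9]1=[CH:7][O:1][C:3]1(C)C>>CCC(=O)[C:9]([CH:7]=[O:1])=[C:3](C)C`

Taken from left to right as drawn, the one reaction is a four-electron ring opening of a 2H-oxete and so is the other.

The single change between the two structures is the group on C9: a trimethylsiloxy group in the trimethylsiloxy member, a propanoyl group in the propanoyl member. The left-hand side of each member is a four-membered ring of one oxygen and three carbons. Around this ring, O1 is bonded to C3, which carries two methyl groups; C3 is bonded to C9; C9 is doubly bonded to C7, which carries one hydrogen; and C7 closes the ring at O1. The right-hand side of each member is an open chain, an aldehyde with its carbonyl group at C7 and O1. In both members the O1-C3 bond breaks. O1-C7 rises to a double bond, C9-C3 rises to a double bond, and C7-C9 drops to a single bond. On both sides the changed group stands directly on C9, an atom whose bonds change. The trimethylsiloxy group is attached to C9 through its oxygen, the propanoyl group through its carbonyl carbon. C3 and C7 are the neighbours of C9 in the chain, and O1 lies two bonds from C9 on the right-hand side.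

Structures are not part of the comparison: reactants and products are the gas-phase ones in both media; two reaction energies within 1.0 kcal/mol of each other are too close to call; otherwise the more negative one is named as the lower; what is compared throughout is the electronic reaction energy at B3LYP-D3(BJ)/def2-SVP; right-hand side less left-hand side, taken between the reactant and the product, each at its lowest located minimum: that is either member's reaction energy. In the gas phase, -31.6 kcal/mol is computed as the reaction energy of the trimethylsiloxy member, -16.0 kcal/mol as that of the propanoyl member; the trimethylsiloxy member's reaction energy is the lower of the two, by 15.6 kcal/mol. Taken in a conductor-like polarizable continuum model of toluene, the reaction energy is -30.9 kcal/mol in the trimethylsiloxy member's case and -16.5 kcal/mol in the propanoyl member's, so that the trimethylsiloxy member lies 14.4 kcal/mol lower. The difference, the propanoyl member's reaction energy less the trimethylsiloxy member's, is what a formal exchange would cost or give: the propanoyl member's reaction forwards together with the trimethylsiloxy member's backwards. Putting the conductor-like model of toluene in place of the gas phase shifts the trimethylsiloxy member's reaction energy by +0.7 kcal/mol and the propanoyl member's by -0.5 kcal/mol: the difference goes from +15.6 kcal/mol to +14.4 kcal/mol, a change of 1.2 kcal/mol. For 368 pairs from 264 reactions of the class, the median sizes are 0.5 kcal/mol for the shift of a reaction energy and 0.3 kcal/mol for the change of a difference; in eight pairs out of ten the change stays at 0.6 kcal/mol or less; a lower member is named in the gas phase in 303 pairs; in the conductor-like model of toluene that member stays lower in 295, gives way in none, and the call is too close in 8; this pair was itself counted. For a pair of the class that was not counted, take the difference as it stands in the gas phase and use that value in the conductor-like model of toluene: eight pairs out of ten stay within 0.6 kcal/mol; in 295 of the 303 ranked pairs the lower member stays the same; for a single reaction energy the median shift is 0.5 kcal/mol, above the difference's 0.3 kcal/mol yet under two times that; what is measured is the change of medium, not the error of the continuum model. In this pair the difference changes by 1.2 kcal/mol, outside the rule's 0.6 kcal/mol; and the trimethylsiloxy member keeps the lower reaction energy from the gas phase to the conductor-like model of toluene.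

How often such an estimate holds was counted on some computed cases of the class; for further cases it may hold less often.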